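The bonds to be made and broken are named by the labels of `C[SiH:1](C)[CH2:6]/[CH:7]=[CH:4]/c1cccc(Cl)c1>>C[SiH:1](C)[C@@H:4](c1cccc(Cl)c1)[CH:7]=[CH2:6]`: Si1-C4 forms and Si1-C6 breaks. The step drawn here, read from left to right, is a 1,3-silyl shift of an allylsilane.

The reactant `C[SiH:1](C)[CH2:6]/[CH:7]=[CH:4]/c1cccc(Cl)c1` is a neutral molecule with one silicon atom, Si1. That atom carries four substituents: two methyl groups, one hydrogen and the methylene carbon C6 of a three-carbon chain. The chain runs from C6 through C7 to C4. C6 bears two hydrogens and is joined to C7 by a single bond. C7 bears one hydrogen and is joined to C4 by a double bond, across which C6 and the phenyl ring stand trans. C4 bears one hydrogen and that phenyl ring, which has one chlorine atom meta to the ring carbon attached to C4. The reactant has no stereocentre. Beside the two bonds at silicon, two carbon-carbon bonds of the chain change: C6-C7 rises to a double bond, and C7-C4 drops to a single bond. Si1 thus passes from one end of the chain to the other, and C7, the middle carbon, is bonded to silicon on neither side of the reaction. No bond of the phenyl ring is touched, and the methyl groups and the hydrogen on Si1 stay in place. In the product `[CH2:6]=[CH:7][C@H:4](c1cccc(Cl)c1)[SiH:1](C)C`, the new Si1-C4 bond makes C4 a stereocentre, drawn as one configuration, with four different substituents: Si1, hydrogen, the phenyl ring and C7. C6 is now the methylene end of a terminal vinyl group.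

The geometries come from B3LYP-D3(BJ)/def2-SVP; the barriers, electronic energies in the gas phase, count from the reactant at its lowest located minimum. Between B3LYP/def2-SVP and B3LYP-D3(BJ)/def2-SVP this step's barrier moves by -2.7 kcal/mol: from 50.3 kcal/mol to 47.6 kcal/mol. For that change the class's median is -1.9 kcal/mol over 34 steps computed alike; eight of ten lie between -2.8 kcal/mol and -0.3 kcal/mol; this step lies inside that span. Add the class's median to a barrier at B3LYP/def2-SVP: in eight of ten or more of these steps the sum lay within 1.6 kcal/mol of the barrier at B3LYP-D3(BJ)/def2-SVP; on a next step of the class allow for as much. Tried on this step: 48.4 kcal/mol expected, 47.6 kcal/mol found at B3LYP-D3(BJ)/def2-SVP: off by 0.8 kcal/mol, inside the allowance.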